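Let us start with what we can read off the drawing. `Cc1nccnn1` is a six-membered ring with three nitrogens, labelled `C[c:5]1[n:1][cH:4][cH:3][n:11][n:7]1`. C5 carries the methyl group and stands between N1 and N7; C3 carries a hydrogen and stands between C4 and N11. In `[CH2:10]=[C:6](C)C1CC1` the double bond joins C6, which bears a methyl group and a cyclopropyl ring, to the methylene end C10.

Now we look across to the product, `C[C@@:5]12[N:1]=[CH:4][C@@H:3]([CH2:10][C@@:6]1(C)C1CC1)[N:11]=[N:7]2`. C5-C6 forms and C3-C10 forms, so the alkene bridges the two opposite ring carbons, the ones that carry the methyl group and the hydrogen. C6-C10 drops to a single bond. N7-N11 rises to a double bond, and N1-C4 rises to a double bond.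

We have one saddle point for this step. It and the minima on both sides are optimised at B3LYP-D3(BJ)/def2-SVP, and every other level is a single point on those geometries. How high does the saddle point stand above the two molecules? What does each of the other levels give for it? And what happens to the reaction energy from level to level?

To fix our terms: unless something else is named, an energy here is an electronic energy at B3LYP-D3(BJ)/def2-SVP in the gas phase, and a barrier is counted from the separated molecules. On that footing, the calculation finds a barrier in electronic energy above the separated molecules at B3LYP-D3(BJ)/def2-SVP in the gas phase that comes to 18.4 kcal/mol.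

We go through the names on the board one at a time. The step next has a barrier in electronic energy above the separated molecules at B3LYP/def2-SVP//B3LYP-D3(BJ)/def2-SVP in the gas phase that comes to 30.5 kcal/mol. Changing the basis set brings a barrier in electronic energy above the separated molecules at B3LYP/6-31G(d)//B3LYP-D3(BJ)/def2-SVP in the gas phase that comes to 30.2 kcal/mol. The remaining level gives a barrier in electronic energy above the separated molecules at ωB97X-D/def2-TZVP//B3LYP-D3(BJ)/def2-SVP in the gas phase that comes to 24.6 kcal/mol.

Now the two ends of the step, product against reactants. We begin with a reaction energy of -10.2 kcal/mol in electronic energy between the separate, relaxed molecules of the two sides at B3LYP-D3(BJ)/def2-SVP in the gas phase. Next on the board goes a reaction energy of 2.0 kcal/mol in electronic energy between the separate, relaxed molecules of the two sides at B3LYP/def2-SVP//B3LYP-D3(BJ)/def2-SVP in the gas phase. Beneath it we write a reaction energy of 1.2 kcal/mol in electronic energy between the separate, relaxed molecules of the two sides at B3LYP/6-31G(d)//B3LYP-D3(BJ)/def2-SVP in the gas phase. The last entry is a reaction energy of -11.3 kcal/mol in electronic energy between the separate, relaxed molecules of the two sides at ωB97X-D/def2-TZVP//B3LYP-D3(BJ)/def2-SVP in the gas phase.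

Finally we set each barrier against the geometry's own level, in the same sequence. To begin, in electronic energy in the gas phase, the change from B3LYP-D3(BJ)/def2-SVP to B3LYP/def2-SVP//B3LYP-D3(BJ)/def2-SVP raises the barrier, counted from the separated molecules, by 12.1 kcal/mol. Next, in electronic energy in the gas phase, the change from B3LYP-D3(BJ)/def2-SVP to B3LYP/6-31G(d)//B3LYP-D3(BJ)/def2-SVP raises the barrier, counted from the separated molecules, by 11.8 kcal/mol. And for the last of them, in electronic energy in the gas phase, the change from B3LYP-D3(BJ)/def2-SVP to ωB97X-D/def2-TZVP//B3LYP-D3(BJ)/def2-SVP raises the barrier, counted from the separated molecules, by 6.2 kcal/mol.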